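Bonds to make and break in `F[B-:1](F)([CH2:9][CH:6]=[CH2:3])[N+:7](C1CC1)=[CH2:4]>>F[B:1](F)[N:7](C1CC1)[CH2:4][CH2:3][CH:6]=[CH2:9]`: C3-C4 forms, C9-B1 breaks. The step drawn here, read from left to right, is a transfer of the allyl group from boron to the imine carbon within the adduct of an allylborane with an imine, over a ring of six, giving an aminoborane.

On the left stands a single molecule, `[CH2:3]=[CH:6][CH2:9][B-:1](F)(F)[N+:7](=[CH2:4])C1CC1`. B1 has a formal minus charge and holds two fluorines plus the allyl group, tied through its methylene carbon C9. N7 has the formal plus charge, carries a cyclopropyl group and is double-bonded to C4, a methylene carbon with nothing on it beyond its hydrogens. The other end of the allyl group is C3, a methylene carbon double-bonded to C6. On the right stands a single molecule as well, `C=CCCN(B(F)F)C1CC1`, with no formal charge on any atom.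

The ring of six runs through B1, C9, C6, C3, C4 and N7. C3, the allyl end that had no bond to boron, is the carbon that ends up on C4. C3-C6 drops to a single bond, and C6-C9 rises to a double bond. N7-C4 drops to a single bond. N7 now bears a chain of four carbons, running C4, C3, C6, C9, with the double bond at its terminus and C9 as a bare methylene end. B1 ends up with no carbon on it.

The class is one in which one molecule becomes another; a single level serves throughout, B3LYP-D3(BJ)/def2-SVP in the gas phase, for geometries and harmonic frequencies too; for both reaction energies the reactant side's energy is taken off the product side's: a difference between the reactant and the product, each at its lowest located minimum. The electronic reaction energy of this step, -24.6 kcal/mol, becomes -22.9 kcal/mol with zero-point energy: the correction amounts to +1.7 kcal/mol. Zero-point energy is what vibrations hold even at absolute zero, and the correction is its change from the reactant side to the product side; no molecule is gained or lost here, so the correction reflects stiffer or softer vibrations, not more or fewer of them. Over all 17,607 computed steps in which one molecule becomes another, whatever their class, none larger than 26 non-hydrogen atoms, the median of the corrections is 0.0 kcal/mol and four in five fall between -0.9 kcal/mol and +1.9 kcal/mol; a step of an unknown class can go by the rule by the count of molecules: its electronic reaction energy alone, with a margin of 1.9 kcal/mol. In this one class 192 steps are counted: median correction +1.8 kcal/mol, four fifths of them between +1.5 kcal/mol and +2.1 kcal/mol; this step's own correction lies inside that range. The class's own rule puts the reaction energy with zero-point energy of a further step of the class at its electronic reaction energy plus 1.8 kcal/mol, margin 0.3 kcal/mol, that range's farthest reach from its median, which covers at least four in five of the counted steps; what the margin covers is the correction's spread, not the error of a reaction energy. Worked on this step, the rule by the count of molecules keeps -24.6 kcal/mol; the calculation has -22.9 kcal/mol; the two lie 1.7 kcal/mol apart, inside the count's margin of 1.9 kcal/mol. The class's rule on this step: -24.6 kcal/mol plus 1.8 kcal/mol gives -22.8 kcal/mol, which lies 0.1 kcal/mol from the computed -22.9 kcal/mol, inside the class's margin of 0.3 kcal/mol; of the two the class's rule lands nearer.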